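`CCC/[N:8]=[C:1](\C)[CH:3]=[C:7](C)[CH3:2]`

Start with what you can read off the drawing. N8 carries a propyl group and is double-bonded to C1. C1 carries a methyl group and is joined to C3, a carbon with one hydrogen. C3 is double-bonded to C7, and C7 carries two methyl groups, one of which is C2. So N8, C1, C3, C7 and C2 form a chain, with H2 on C2 at one end and N8 at the other. With labels on the reacting atoms, the step is `CCC/[N:8]=[C:1](\C)[CH:3]=[C:7](C)[CH3:2]>>CCC[NH:8]/[C:1](C)=[CH:3]\[C:7](C)=[CH2:2]`. As drawn, from left to right, this step is a [1,5] sigmatropic shift of hydrogen from a methyl group, cis to the imine carbon and facing the lone pair of nitrogen, to the nitrogen of a 1-azadiene, giving a dienamine.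

What has to change? H2-N8 forms; H2-C2 breaks. C2-C7 rises to a double bond; C3-C1 rises to a double bond. C7-C3 drops to a single bond; C1-N8 drops to a single bond. In the product, N8 carries the former H2 and the propyl group, and C2 is a methylene end.

The saddle point and the minima on both sides were optimised at B3LYP-D3(BJ)/def2-SVP. M06-2X/6-31G(d) and ωB97X-D/6-311+G(d,p) are single points on those geometries. How high is the barrier at each level, and how far apart are the numbers? You need one convention first: energies are given in electronic energy at B3LYP-D3(BJ)/def2-SVP in the gas phase and a barrier is counted from the reactant at its lowest located minimum, unless something else is named.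

Take the shifts before the barriers. What does the first change of level do? From B3LYP-D3(BJ)/def2-SVP to M06-2X/6-31G(d)//B3LYP-D3(BJ)/def2-SVP the barrier, counted from the reactant at its lowest located minimum, rises by 5.3 kcal/mol; both barriers are in electronic energy in the gas phase. And the remaining level? From B3LYP-D3(BJ)/def2-SVP to ωB97X-D/6-311+G(d,p)//B3LYP-D3(BJ)/def2-SVP the barrier, counted from the reactant at its lowest located minimum, rises by 2.9 kcal/mol; both barriers are in electronic energy in the gas phase.

What, then, are the barriers themselves? On the geometries optimised at B3LYP-D3(BJ)/def2-SVP, the saddle point's and those of the minima on both sides, the barrier in electronic energy above the reactant at its lowest located minimum in the gas phase comes to 23.6 kcal/mol at B3LYP-D3(BJ)/def2-SVP, 28.9 kcal/mol at M06-2X/6-31G(d) and 26.5 kcal/mol at ωB97X-D/6-311+G(d,p).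

Now look at the two ends of the step, the azadiene and the dienamine. What separates them? The calculation gives a reaction energy of 2.0 kcal/mol in electronic energy between the reactant and the product, each at its lowest located minimum at B3LYP-D3(BJ)/def2-SVP in the gas phase. Next comes a reaction energy of 5.4 kcal/mol in electronic energy between the reactant and the product, each at its lowest located minimum at M06-2X/6-31G(d)//B3LYP-D3(BJ)/def2-SVP in the gas phase. The remaining level has a reaction energy of 2.3 kcal/mol in electronic energy between the reactant and the product, each at its lowest located minimum at ωB97X-D/6-311+G(d,p)//B3LYP-D3(BJ)/def2-SVP in the gas phase.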